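`CC(C)[CH:8](N)[C:7](N)=O.[OH2:1]`

How much does the barrier of this step depend on the kind of calculation, and what do I allow for on a next step of its sort?

Start with the bonds: C8-H1 and C7-O1 have to be made, and H1-O1 and C8-C7 have to be broken, in the reaction `CC(C)[CH:8](N)[C:7](N)=O.[OH2:1]>>N[C:7](=O)[OH:1].CC(C)[CH2:8]N`. The bonds that change in this step: a carbon-hydrogen bond forms, a carbon-oxygen bond forms, a carbon-carbon bond breaks and a hydrogen-oxygen bond breaks; the members of its class, steps that start from two molecules, drawn from a public data set and recomputed here, share this pattern. The sorting looks at the changing bonds and at which of them share an atom, at nothing beyond in the molecules; the members hold up to 10 non-hydrogen atoms.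

Now take the two molecules in turn. The first, `CC(C)[CH:8](N)[C:7](N)=O`, is an amide with an amino group on the carbon next to its carbonyl carbon. C7 is that carbonyl carbon: it carries a double bond to oxygen, an amino group and C8. C8 carries one hydrogen, an amino group, an isopropyl group and C7. The second molecule, `[OH2:1]`, is water: O1 carries H1 and one further hydrogen. At the saddle point the reacting atoms C7, C8, H1 and O1 form a ring of four atoms. In `N[C:7](=O)[OH:1]`, carbamic acid, C7 now bears the hydroxyl group of O1 along with its amino group and its carbonyl oxygen. In `CC(C)[CH2:8]N`, C8 is a methylene carbon: it now bears the former H1, its original hydrogen, the amino group and the isopropyl group.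

Both barriers are electronic energies in the gas phase, counted from the separated molecules, on geometries from B3LYP-D3(BJ)/def2-SVP. 70.0 kcal/mol at B3LYP-D3(BJ)/def2-SVP, 80.1 kcal/mol at ωB97M-V/def2-TZVP: this step's barrier moves by +10.1 kcal/mol between the two. Eight of ten of the 69 steps of its class computed alike show a move between +6.8 kcal/mol and +10.3 kcal/mol, with a median of +8.8 kcal/mol: this step lies inside that span. For a next step computed alike expect the barrier at ωB97M-V/def2-TZVP within 2.0 kcal/mol of its barrier at B3LYP-D3(BJ)/def2-SVP plus the class's median: the sum lay that near in eight of ten or more of the steps counted. With nothing added this step's barriers at B3LYP-D3(BJ)/def2-SVP and at ωB97M-V/def2-TZVP lie 10.1 kcal/mol apart; the class's median added gives a sum of 78.8 kcal/mol, 1.3 kcal/mol away: within the allowance. This step belongs to the 69 steps counted.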